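The question is which bonds change when a hydroxylamine meets an enol in this step, and how far, and which way, the barrier of the step is corrected. In `C[CH2:2][NH:7]O.N/[CH:6]=[CH:3]\O>>C[CH2:2][CH:6](N)[CH:3](O)[NH:7]O`, the reacting nitrogen N7 carries a hydroxyl group and one hydrogen, and the reacting methylene carbon C2 next to it carries a methyl group; on the alkene, C6 carries an amino group, C3 a hydroxyl group, and each of the two carbons one hydrogen. A carbon-carbon bond forms, a carbon-nitrogen bond forms, a carbon-nitrogen bond breaks and a carbon-carbon double bond becomes a single bond: this step and the other members of its class, steps that start from two molecules, taken from a public data set and computed anew, share this pattern of bonds. In the steps of one class the same bonds change and the same ones share an atom; the members have at most 10 non-hydrogen atoms. One molecule is an ethyl-substituted hydroxylamine, in which a single bond joins C2 to N7. The other is an enol, with its amino and hydroxyl groups drawn cis across the double bond between C3 and C6. The C2-N7 bond breaks. C2-C6 forms, joining the methylene carbon to the carbon with the amino group. N7-C3 forms, joining the nitrogen to the carbon with the hydroxyl group. C3-C6 drops to a single bond. At the saddle point C2, N7, C3 and C6 make up a ring of four atoms. In the one open-chain product, C6 bears the ethyl group, and C3 bears the nitrogen N7 with its hydroxyl group. In this class two molecules meet at the saddle point; its barriers here are measured from the separated molecules, at B3LYP-D3(BJ)/def2-SVP, gas phase, on that level's own geometries and harmonic frequencies. At absolute zero the vibrations still hold energy, the zero-point energy; its change up to the saddle point corrects the electronic barrier. This step's barrier goes from 65.3 kcal/mol in electronic energy to 64.9 kcal/mol with zero-point energy: by -0.4 kcal/mol. Four in five of 210 counted steps of the class show a correction from +0.3 kcal/mol to +1.9 kcal/mol, median +1.1 kcal/mol; this step's correction lies under that range. With only the electronic barrier of a further step in hand: add 1.1 kcal/mol, keep 0.8 kcal/mol as margin; at least four of five counted steps lay inside. 65.3 kcal/mol plus 1.1 kcal/mol makes 66.4 kcal/mol; computed: 64.9 kcal/mol; the gap, 1.5 kcal/mol, lies outside the margin. B3LYP-D3(BJ)/def2-SVP puts this step's electronic barrier too low: on the same geometries ωB97M-V/def2-TZVP gives 73.5 kcal/mol.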